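`CO[C:10]1=[CH:1][CH:8]=[CH:6][CH2:7][S:9](=O)(=O)[CH2:5]1>>CO[C:10](/[CH:1]=[CH:8]\[CH:6]=[CH2:7])=[CH2:5].O=[S:9]=O`

`O=[S:9]1(=O)[CH2:7][CH:6]=[CH:8][CH:1]=[C:10](Cc2ccccc2)[CH2:5]1>>O=[S:9]=O.c1ccc(C[C:10](/[CH:1]=[CH:8]\[CH:6]=[CH2:7])=[CH2:5])cc1`

The pair shown is made of two reactions of a single class: from left to right as drawn, a cheletropic loss of sulfur dioxide from a 2,7-dihydrothiepine 1,1-dioxide to a hexa-1,3,5-triene whose middle double bond is cis along the chain each time.

Same in both: the left-hand side is a single molecule, a seven-membered ring of six carbons and one sulfur, with two oxygens on the sulfur. Labels round the ring: S9, C5, C10, C1, C8, C6, C7, and C7 closes back onto S9. The ring's two carbon-carbon double bonds are C1-C10 and C6-C8. The right-hand side has two molecules: sulfur dioxide, which holds S9 and its two oxygens, and an open chain of six carbons, C5, C10, C1, C8, C6, C7, with three double bonds and C5 and C7 as its methylene ends. C7-S9 and C5-S9 both break, and that opens the ring. No two atoms are bonded on the right that were unbonded on the left. Within the carbon skeleton, C7-C6, C8-C1 and C10-C5 each rise to a double bond, while C6-C8 and C1-C10 each drop to a single bond.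

The group on C10 is what differs: the methoxy member has a methoxy group there, attached through its oxygen, and the benzyl member has a benzyl group, attached through its methylene carbon. On both sides the group sits directly on C10, an atom whose own bonds change, and C10 is next to C5, one of the two carbons that part from S9.

Lower means more negative or less positive, and a lower member is named only where the two differ by more than 1.0 kcal/mol; structures are not part of the comparison: reactants and products are the gas-phase ones in both media; the reaction energies compared are electronic ones, from the single level B3LYP-D3(BJ)/def2-SVP; one definition serves both members: right-hand side less left-hand side, taken between the separate, relaxed molecules of the two sides.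

In the gas phase the methoxy member shows a reaction energy of 12.8 kcal/mol, the benzyl member one of 17.2 kcal/mol; the two differ by 4.4 kcal/mol, with the methoxy member the lower.

The reaction energies in a conductor-like polarizable continuum model of toluene are 14.4 kcal/mol (the methoxy member) and 18.6 kcal/mol (the benzyl member): a difference of 4.2 kcal/mol, and the methoxy member lies lower.

The difference, the benzyl member's reaction energy less the methoxy member's, is itself a reaction energy: that of a formal exchange, the benzyl member's reaction run forwards and the methoxy member's run backwards.

Between the gas phase and the conductor-like model of toluene the shifts in reaction energy are +1.6 kcal/mol for the methoxy member, +1.4 kcal/mol for the benzyl member; the difference was +4.4 kcal/mol and becomes +4.2 kcal/mol: a change of 0.2 kcal/mol.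

In this class, where 128 pairs of 92 reactions are counted, one reaction energy shifts by 1.6 kcal/mol and a pair's difference by 0.2 kcal/mol (median sizes); in eight pairs out of ten the difference changes by 0.4 kcal/mol at most; 82 pairs can be ranked in the gas phase, and in the conductor-like model of toluene the ranking is unchanged in 75, reversed in none and lost, as too close, in 7; this pair is part of that count.

If a further pair from the class is to be judged, carry the difference in the gas phase over unchanged; eight times out of ten the difference in the conductor-like model of toluene lies within 0.4 kcal/mol of that; of the 82 ranked pairs the ranking survives in 75; the 0.2 kcal/mol of a difference compares with 1.6 kcal/mol for a reaction energy on its own: at least double; the accuracy of the continuum model is not what these counts test.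

This pair's own difference changes by 0.2 kcal/mol between the two settings, within the rule's 0.4 kcal/mol; in the gas phase as in the conductor-like model of toluene, the lower reaction energy belongs to the methoxy member.

How often such an estimate holds was counted on some computed cases of the class; for further cases it may hold less often.

With the geometries unchanged, a better level, ωB97M-V/def2-TZVP, gives a gas-phase reaction energy of +21.4 kcal/mol for the methoxy member.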